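`CCOC(=O)[C:8]#[N+:9][O-:7].COC[C:1]#[N:2]`

The ring in which the bonds change holds five atoms: C8, N9 and O7 from one partner, C1 and N2 from the other. The reaction as drawn is `CCOC(=O)[C:8]#[N+:9][O-:7].COC[C:1]#[N:2]>>CCOC(=O)[c:8]1[n:9][o:7][c:1](COC)[n:2]1`. As drawn, from left to right, this step is a 1,3-dipolar cycloaddition of a nitrile oxide to a cyano group.

Take the two partners in turn. In `CCOC(=O)[C:8]#[N+:9][O-:7]`, C8 is joined by a triple bond to N9, and N9 carries O7. N9 bears the formal positive charge and O7 the formal negative one. The ester group stands on C8. The chain C8, N9, O7 has its two ends at C8 and O7. In `COC[C:1]#[N:2]`, C1 is joined by a triple bond to N2, and the other neighbour of C1 is a methylene carbon with a methoxy group on it. The pair C1 and N2 bridges the two ends of that chain.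

In `CCOC(=O)[c:8]1[n:9][o:7][c:1](COC)[n:2]1` the ring is closed. C8 is bonded to N2, and O7 is bonded to C1, while N9 still stands between C8 and O7. Two new bonds form, then: C8-N2 and O7-C1. The ester group remains on C8, and the methoxy-bearing methylene remains on C1.

Two conventions come with the numbers. The level is B3LYP-D3(BJ)/def2-SVP in the gas phase, the energies are given in electronic energy and a barrier is counted from the complex of the two partners, unless something else is named. The bond orders are of Wiberg's kind, in the IAO basis.

Now the path can be followed from the reactant end. The pairs to watch are C8 with N2 and O7 with C1: the point at 1% of the stretch of the path in which the bonds change has an electronic energy at B3LYP-D3(BJ)/def2-SVP in the gas phase of 10.7 kcal/mol above the complex of the two partners, with 2.36 Å for C8-N2 (bond order 0.08), 2.58 Å for O7-C1 (0.05).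

Where on this stretch does the transition state lie? The transition state comes at 29% of the stretch of the path in which the bonds change.

How far have the bond changes come at that point? Judged by how far the bond changes have come at the transition state, 21% on average (under 40% early, over 60% late), the transition state is early; the per cent of the stretch says where it lies on the way, which is another measure.

How high is the barrier? The calculation gives a barrier that comes to 16.2 kcal/mol above the complex of the two partners, in electronic energy at B3LYP-D3(BJ)/def2-SVP in the gas phase. Beside it stands a barrier that comes to 18.5 kcal/mol above the complex of the two partners, in electronic energy at ωB97M-V/def2-TZVP//B3LYP-D3(BJ)/def2-SVP in the gas phase.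

Do C8-N2 and O7-C1 change together or one after the other? Along the path C8-N2 changes before O7-C1. Along the path the bonds change in one stage.

By what point of the stretch has each of the two made half of its change? C8-N2 has made half of its change by 45% of the stretch of the path in which the bonds change, and O7-C1 has made half of its change by 68% of that stretch.

Look again at C8-N2 and O7-C1: the point at 74% of the stretch of the path in which the bonds change has an electronic energy at B3LYP-D3(BJ)/def2-SVP in the gas phase of 11.6 kcal/mol below the complex of the two partners, with 1.46 Å for C8-N2 (bond order 1.04), 1.84 Å for O7-C1 (0.66). The path goes on beyond the point at 74% of that stretch: the energy there is still 34.9 kcal/mol above the minimum at the product end of the path. The calculation finds a reaction energy of -46.5 kcal/mol between the minima at the two ends of the path, in electronic energy at B3LYP-D3(BJ)/def2-SVP in the gas phase.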